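Note to self, on what "the barrier" means for this one. Bonds to make and break in `C[C:6](=[O:5])/[CH:8]=[CH:4]\[O:2][C:7](=O)C(F)F>>C/[C:6]([O:5][C:7](=O)C(F)F)=[CH:8]/[CH:4]=[O:2]`: O5-C7 forms, O2-C7 breaks. On the left, C7 is bonded to O2, and O2 is bonded to C4; on the right, C7 is bonded to O5, and O5 is bonded to C6. C7 carries its own carbonyl oxygen and the difluoromethyl group on both sides. Along the chain, C6-C8 rises to a double bond, C4-O2 rises to a double bond, O5-C6 drops to a single bond, and C8-C4 drops to a single bond. The methyl group stays on C6 throughout, and C4 ends up as an aldehyde carbon.

The step drawn here, read from left to right, is a 1,5-shift of an acyl group between the two oxygens of an enol ester of a 1,3-dicarbonyl compound.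

So what is open? How high is the saddle point between these two structures? From which minimum is it counted? What becomes of the number when the method changes on fixed geometries? And what does a solvent model do to it?

The convention comes next: unless something else is named, an energy here is an electronic energy at ωB97M-V/def2-TZVP on geometries from B3LYP-D3(BJ)/def2-SVP in the gas phase, and a barrier is counted from the reactant at its lowest located minimum. For this step the calculation finds a barrier in electronic energy above the reactant at its lowest located minimum at ωB97M-V/def2-TZVP//B3LYP-D3(BJ)/def2-SVP in the gas phase that comes to 12.7 kcal/mol.

Now the starting point of the count. The minimum at the reactant end of the path is a zero of its own, and from it the step has a barrier in electronic energy above the minimum at the reactant end of the path at ωB97M-V/def2-TZVP//B3LYP-D3(BJ)/def2-SVP in the gas phase that comes to 12.0 kcal/mol.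

Now the method changes: with the saddle point and the minima on both sides kept as optimised at B3LYP-D3(BJ)/def2-SVP, the barrier in electronic energy above the reactant at its lowest located minimum in the gas phase comes to 11.4 kcal/mol at B3LYP-D3(BJ)/def2-SVP, 12.2 kcal/mol at B3LYP/6-31G(d), 11.2 kcal/mol at B3LYP-D3(BJ)/6-31G(d), 14.4 kcal/mol at M06-2X/6-311+G(d,p) and 12.7 kcal/mol at ωB97M-V/def2-TZVP.

Each of these can be set against the level that produced the geometries. Taking that reference, going from B3LYP-D3(BJ)/def2-SVP to B3LYP/6-31G(d)//B3LYP-D3(BJ)/def2-SVP, in electronic energy in the gas phase, moves the barrier, counted from the reactant at its lowest located minimum, by 0.8 kcal/mol, which counts as about the same. Against the same reference, going from B3LYP-D3(BJ)/def2-SVP to B3LYP-D3(BJ)/6-31G(d)//B3LYP-D3(BJ)/def2-SVP, in electronic energy in the gas phase, moves the barrier, counted from the reactant at its lowest located minimum, by 0.2 kcal/mol, which counts as about the same. On the third swap, going from B3LYP-D3(BJ)/def2-SVP to M06-2X/6-311+G(d,p)//B3LYP-D3(BJ)/def2-SVP, in electronic energy in the gas phase, raises the barrier, counted from the reactant at its lowest located minimum, by 3.0 kcal/mol.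

The medium comes last, one solvent at a time, with two continuum treatments for each. For the one solvent, going from the gas phase to a conductor-like polarizable continuum model of acetonitrile at B3LYP-D3(BJ)/def2-SVP, in electronic energy, moves the barrier, counted from the reactant at its lowest located minimum, by 0.1 kcal/mol, which counts as about the same. With the other treatment of that solvent, going from the gas phase to the SMD (solvation model based on density) continuum model of acetonitrile at B3LYP-D3(BJ)/def2-SVP, in electronic energy, moves the barrier, counted from the reactant at its lowest located minimum, by 0.8 kcal/mol, which counts as about the same. Then comes the second solvent: going from the gas phase to a conductor-like polarizable continuum model of toluene at B3LYP-D3(BJ)/def2-SVP, in electronic energy, moves the barrier, counted from the reactant at its lowest located minimum, by 0.0 kcal/mol, which counts as about the same. With its other treatment, going from the gas phase to the SMD (solvation model based on density) continuum model of toluene at B3LYP-D3(BJ)/def2-SVP, in electronic energy, moves the barrier, counted from the reactant at its lowest located minimum, by 0.6 kcal/mol, which counts as about the same.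

Where does the step lead?

The step has a reaction energy in electronic energy between the minima at the two ends of the path at B3LYP-D3(BJ)/def2-SVP in the gas phase that comes to 1.8 kcal/mol.

It also shows a reaction energy in electronic energy between the minima at the two ends of the path at ωB97M-V/def2-TZVP//B3LYP-D3(BJ)/def2-SVP in the gas phase that comes to 2.8 kcal/mol.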